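For the step `CC/[N:8]=[C:3](\C)[N:1](c1ccco1)[C:7](C)=O>>CC[N:8](/[C:3](C)=[N:1]/c1ccco1)[C:7](C)=O`, how high is the barrier, and how much does that number differ from one level of theory to another?

In the reactant `CC/[N:8]=[C:3](\C)[N:1]([C:7](C)=O)c1ccco1`, N1 carries a furan ring and an acetyl group, whose carbonyl carbon is C7. N1 is also bonded to C3, which bears a methyl group and stands in a double bond to N8, and N8 carries an ethyl group. In the product `CC[N:8]([C:7](C)=O)/[C:3](C)=[N:1]/c1ccco1`, N8 carries both the ethyl group and the acetyl group, while N1 keeps the furan ring and stands in a double bond to C3. Reading the two sides against each other, C7-N8 forms and C7-N1 breaks. In the same step, N1-C3 rises to a double bond and C3-N8 drops to a single bond. As drawn, from left to right, this step is a 1,3-shift of an acyl group between the two nitrogens of an amidine.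

The saddle point and the minima on both sides were optimised at B3LYP-D3(BJ)/def2-SVP. On those geometries, PBE0-D3(BJ)/def2-SVP and ωB97X-D/def2-TZVP are single points. Three questions are open. How high is the barrier at the level of the geometry? What does going to each of the other two levels do to it? And what reaction energy does each level give?

The level is B3LYP-D3(BJ)/def2-SVP in the gas phase and the energies are given in electronic energy, unless something else is named; a barrier is counted from the reactant at its lowest located minimum. Take the shifts first. The first single-point level keeps the basis set and changes the functional. Set against B3LYP-D3(BJ)/def2-SVP, PBE0-D3(BJ)/def2-SVP//B3LYP-D3(BJ)/def2-SVP lowers the barrier, counted from the reactant at its lowest located minimum, by 1.4 kcal/mol, both in electronic energy in the gas phase. The second changes the functional and the basis set. Set against B3LYP-D3(BJ)/def2-SVP, ωB97X-D/def2-TZVP//B3LYP-D3(BJ)/def2-SVP raises the barrier, counted from the reactant at its lowest located minimum, by 1.9 kcal/mol, both in electronic energy in the gas phase.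

Now the barriers themselves, with the level of the geometry at the head and the other two in the same order. The calculation gives a barrier in electronic energy above the reactant at its lowest located minimum at B3LYP-D3(BJ)/def2-SVP in the gas phase that comes to 24.4 kcal/mol. Next comes a barrier in electronic energy above the reactant at its lowest located minimum at PBE0-D3(BJ)/def2-SVP//B3LYP-D3(BJ)/def2-SVP in the gas phase that comes to 23.1 kcal/mol. Last stands a barrier in electronic energy above the reactant at its lowest located minimum at ωB97X-D/def2-TZVP//B3LYP-D3(BJ)/def2-SVP in the gas phase that comes to 26.3 kcal/mol.

Now the reaction energies, in the same order of levels. Computed, the step has a -8.0 kcal/mol reaction energy in electronic energy between the separate, relaxed molecules of the two sides at B3LYP-D3(BJ)/def2-SVP in the gas phase. Next stands a -7.8 kcal/mol reaction energy in electronic energy between the separate, relaxed molecules of the two sides at PBE0-D3(BJ)/def2-SVP//B3LYP-D3(BJ)/def2-SVP in the gas phase. The series closes with a -5.1 kcal/mol reaction energy in electronic energy between the separate, relaxed molecules of the two sides at ωB97X-D/def2-TZVP//B3LYP-D3(BJ)/def2-SVP in the gas phase.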